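Notes to self, reading the drawn step `CC(C)OC[C@@:7]1([Cl:9])[N:3]=[N:1]1>>CC(C)OC[C:7][Cl:9].[N:3]#[N:1]` from the left: C7 carries Cl9 and a methylene group, and that methylene is tied through an ether oxygen to an isopropyl group. The step drawn here, read from left to right, is a loss of dinitrogen from a diazirine to a carbene.

Now the atoms, one at a time. The ring of the reactant has three members: C7, N3 and N1. N3 and N1 are joined to each other by a double bond, and each of them is joined to C7 by a single bond. Neither nitrogen carries anything else: no hydrogen, no substituent, no formal charge. C7 has four neighbours as drawn, namely N3, N1, Cl9 and the methylene carbon, and it carries no hydrogen. No charge is drawn anywhere in the molecule.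

The ether part stands one carbon away from the ring. The methylene lies between C7 and the oxygen, and the other neighbour of the oxygen is the isopropyl carbon with its two methyl groups. None of the bonds in that chain changes in this step.

Two bonds break, C7-N3 and C7-N1, and both belong to the ring. Cl9 is on C7 on both sides of the arrow, and C7-Cl9 is drawn single on both sides.

What is new on the right: the ring is gone, N3 and N1 are a free dinitrogen molecule with a triple bond between them, and C7 bears two neighbours, Cl9 and the methylene carbon.

On geometries from B3LYP-D3(BJ)/def2-SVP throughout: electronic energies in the gas phase, with barriers from the reactant at its lowest located minimum. -0.4 kcal/mol: by so much this step's barrier moves from B3LYP-D3(BJ)/def2-SVP, 34.8 kcal/mol, to ωB97M-V/def2-TZVP, 34.4 kcal/mol. That move has a median of +1.5 kcal/mol in its class (53 steps computed alike) and runs from -0.2 kcal/mol to +2.6 kcal/mol in eight of ten: this step lies under the lower end of that span. What to allow for on a next step of this class computed alike: 1.7 kcal/mol around the barrier at B3LYP-D3(BJ)/def2-SVP with the class's median added, as in eight of ten or more of these steps. For this step the sum did not come within the allowance: 36.3 kcal/mol, 1.9 kcal/mol from its barrier at ωB97M-V/def2-TZVP; without the median added the miss is 0.4 kcal/mol; this step is itself among the 53 steps counted.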